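What could the forecaster see, and what was hidden from it? It saw the two drawn structures, `C[O:7][CH:3](N)[CH:6](C)[OH:1]` and `COC(C)C(N)O`, the list of changing bonds, the level of theory and the medium. It saw no number from the calculation.

What do the drawings themselves say? In the reactant C3 carries the amino group and the methoxy oxygen O7, and C6 carries a methyl group and the hydroxyl oxygen O1. In the product the two oxygens have changed places. C3-O1 forms and C6-O7 forms. C3-O7 breaks and C6-O1 breaks. The four reacting atoms make a ring of four atoms at the saddle point.

How did the forecaster reason from this to a barrier? The forecaster pictured both oxygens bridging the two carbons, each bound in part to both. It reasoned that orbital overlap in a four-centre array would be poor. It thought that neither oxygen would leave readily unprotonated, and that the gas phase would offer nothing to support charge separation. The amino group and the methyl group were expected to help only slightly. The forecaster concluded that the barrier should exceed the cost of a single substitution.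

How did it reason toward the position of the transition state? The forecaster judged the two sides to be close in energy, and it thought that the nitrogen next to an oxygen-bearing carbon would count equally on both sides. From a nearly thermoneutral exchange it inferred that the transition state would be central. It expected C3-O1 and C6-O1 to be stretched to the same length.

What has to be known first is the geometry of the saddle point. The calculation gives C3-O1 at 2.12 Å and C6-O7 at 1.96 Å and C3-O7 at 2.16 Å and C6-O1 at 1.94 Å at the transition state. On the two bonds of the methoxy oxygen: C6-O7 at the transition state, 1.96 Å, is shorter than C3-O7, 2.16 Å.

Lengths say nothing direct on how much bonding there is, and a definition is needed for that: by bond order is meant the Wiberg bond order in the IAO basis, by charge the IAO charge, at B3LYP-D3(BJ)/def2-SVP on the data set's geometries. On the two breaking bonds: C3-O7 has made 80% of its change in bond order at the transition state, and C6-O1 has made 60% of its change in bond order. On the two forming bonds: C3-O1 has made 23% of its change in bond order, and C6-O7 has made 37% of its change in bond order. Over all four, on average the four forming and breaking bonds stand at 50% of their change in bond order. The charges the calculation gives for the oxygens are -0.57 e on O7 and -0.71 e on O1.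

How high does the saddle point lie? A convention has to be fixed before that can be answered: barriers are counted from the reactant as the data set optimised it on its own; unless something else is named they are given in electronic energy, in the gas phase, at B3LYP-D3/TZVP. The energies are the RGD1 data set's own, at B3LYP-D3/TZVP; the set assigned the saddle point to this reaction with a trained classifier and reports no path followed from it at a DFT level; bond orders and charges are ours, at B3LYP-D3(BJ)/def2-SVP on the data set's geometries. The calculation gives a barrier of 68.0 kcal/mol in electronic energy at B3LYP-D3/TZVP in the gas phase (above the reactant as the data set optimised it on its own). How do the two sides compare in energy? The calculation gives a reaction energy of -2.4 kcal/mol in electronic energy at B3LYP-D3/TZVP in the gas phase (between the molecules of the two sides, each as the data set optimised it on its own). For the way back it gives a 70.4 kcal/mol reverse barrier in electronic energy at B3LYP-D3/TZVP in the gas phase (above the product as the data set optimised it on its own).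

Now the verdicts, item by item. On the barrier: the blind forecast of 62.0 kcal/mol for the barrier in electronic energy at B3LYP-D3/TZVP in the gas phase (above the reactant as the data set optimised it on its own) lies 6.0 kcal/mol under the calculated value. On the position of the transition state: the blind forecast that the transition state would be central holds: this is a central transition state. On the forming bond to the hydroxyl oxygen: the blind forecast of 1.98 Å for C3-O1 at the transition state is 0.14 Å shorter than the calculated value and counts as a hit. On the breaking bond of the same oxygen: the forecast of 1.98 Å for C6-O1 is 0.04 Å longer than the calculated value and counts as a hit.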